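`COC(OC)[N+:7]([B-:5](F)(F)[CH2:9][CH:1]=[CH2:6])=[CH2:8]`

Begin with the ring of six atoms in which the bonds change: B5, C9, C1, C6, C8 and N7, with N7 joined back to B5. The step as drawn is `COC(OC)[N+:7]([B-:5](F)(F)[CH2:9][CH:1]=[CH2:6])=[CH2:8]>>COC(OC)[N:7]([B:5](F)F)[CH2:8][CH2:6][CH:1]=[CH2:9]`. The step drawn here, read from left to right, is a transfer of the allyl group from boron to the imine carbon within the adduct of an allylborane with an imine, over a ring of six, giving an aminoborane.

On the left, B5 carries two fluorines and the allyl chain, which it holds through C9, and B5 is also bonded to N7. The drawing puts a formal minus charge on boron and a formal plus charge on nitrogen. N7 carries the dimethoxymethyl group and a double bond to the methylene carbon C8. The allyl chain runs from C9 through C1 to C6, with the double bond between C1 and C6.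

Going round the ring to the right-hand side, C6-C8 is a new bond and C9-B5 breaks. In the same step C1-C9 rises to a double bond, C6-C1 drops to a single bond, and N7-C8 drops to a single bond. The allyl chain thus ends up on C8, joined through C6, with its double bond now between C1 and C9. Its two ends have swapped roles: C9 was bonded to boron and is now the free methylene end, and C6 was the free methylene end and is now bonded to C8. Boron keeps its two fluorines and N7, and the drawing on the right has no formal charges.

Two things remain open, the height of the climb and the place of the transition state on the way. Now the path. Unless something else is named, barriers are counted from the minimum at the reactant end of the path and given in electronic energy, in the gas phase, at B3LYP-D3(BJ)/def2-SVP. For the bonds, the bond orders are of Wiberg's kind, in the IAO basis. The atoms to look at are C6 and C8, then C9 and B5. At 2% of the stretch of the path in which the bonds change, the electronic energy at B3LYP-D3(BJ)/def2-SVP in the gas phase is 1.0 kcal/mol above the minimum at the reactant end of the path, with C6-C8 at 2.65 Å (bond order 0.12), C9-B5 at 1.67 Å (0.79).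

How high is the barrier on the way from here? The calculation gives a barrier that comes to 2.4 kcal/mol in electronic energy above the minimum at the reactant end of the path at B3LYP-D3(BJ)/def2-SVP in the gas phase. Beside it stands a barrier that comes to 5.5 kcal/mol in electronic energy above the minimum at the reactant end of the path at ωB97M-V/def2-TZVP//B3LYP-D3(BJ)/def2-SVP in the gas phase.

Where does the transition state lie? 31% of the stretch of the path in which the bonds change lies before the transition state. At the transition state the two forming and breaking bonds stand, on average, at 25% of their change in bond order; under 40% counts as early and over 60% as late, so it is early; the per cent of the stretch measures something else, the place on the way. The path has a single stage.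

Now look again at C6 and C8, then at C9 and B5. At 50% of the stretch of the path in which the bonds change, the electronic energy at B3LYP-D3(BJ)/def2-SVP in the gas phase is 0.6 kcal/mol below the minimum at the reactant end of the path, with C6-C8 at 1.93 Å (bond order 0.63), C9-B5 at 1.87 Å (0.49). The path goes on beyond the point at 50% of that stretch: the energy there is still 27.0 kcal/mol above the minimum at the product end of the path. Overall the step has a reaction energy of -27.6 kcal/mol in electronic energy between the minima at the two ends of the path at B3LYP-D3(BJ)/def2-SVP in the gas phase.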